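`O=C[C:7]([CH:8]=[CH2:6])=[CH2:4].C1CC[C:1](=[S:3])C1`

The bonds C6-C1 and C4-S3 are absent on the left of `O=C[C:7]([CH:8]=[CH2:6])=[CH2:4].C1CC[C:1](=[S:3])C1>>O=C[C:7]1=[CH:8][CH2:6][C:1]2(CCCC2)[S:3][CH2:4]1` and present on the right. As drawn, from left to right, this step is a hetero-Diels-Alder reaction of a diene with a thiocarbonyl compound. The molecule `[CH2:6]=[CH:8][C:7](=[CH2:4])C=O` is a diene whose four carbons run C4, C7, C8, C6, with an aldehyde group on C7. Its partner `[S:3]=[C:1]1CCCC1` is cyclopentanethione: C1 is a member of a saturated five-membered carbon ring and carries S3 through a double bond. The product `O=C[C:7]1=[CH:8][CH2:6][C:1]2(CCCC2)[S:3][CH2:4]1` holds a new six-membered ring, made up of C7, C8, C6, C1, S3 and C4, with sulfur as its one heteroatom. No pair of atoms bonded on the left is parted on the right. Three double bonds are lost as such: C1-S3 drops to a single bond, C7-C4 drops to a single bond, and C6-C8 drops to a single bond. C8-C7 rises to a double bond, and the aldehyde group stands on its C7 end. C6 and C4 each carry two hydrogens and no substituent. C1 carries no hydrogen and is the spiro atom, shared by the five-membered and the six-membered ring. S3 has no substituent and ends up bonded to C1 and C4.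

The two levels differ in how the energy is computed, not in the structures: the geometries are those of B3LYP-D3(BJ)/def2-SVP; a reaction energy is the difference between the separate, relaxed molecules of the two sides; the energies are electronic, in the gas phase. From M06-2X/def2-TZVP to ωB97M-V/def2-TZVP this step's reaction energy goes from -41.4 kcal/mol to -43.0 kcal/mol, a shift of -1.6 kcal/mol. Within the class, over 160 counted steps, the shift has its median at -2.8 kcal/mol; -4.3 kcal/mol to -1.4 kcal/mol holds eight of ten; among those counted, this step lies inside that span. Given a further step of the class, its reaction energy at M06-2X/def2-TZVP less 2.8 kcal/mol stands for the one at ωB97M-V/def2-TZVP, allowing 1.5 kcal/mol, as far as that span reaches from the median; that margin is on the change of level alone; in this class the margin exceeds half of the median shift (1.5 kcal/mol against 2.8 kcal/mol): eight of ten counted steps shift the same way, by anything from -4.3 kcal/mol to -1.4 kcal/mol, so the rule gives the direction rather than the size. Applied to this step, the rule turns -41.4 kcal/mol into -44.2 kcal/mol (less 2.8 kcal/mol); the calculation at ωB97M-V/def2-TZVP has -43.0 kcal/mol, a gap of 1.2 kcal/mol, inside the margin; taken over unchanged, the value at M06-2X/def2-TZVP would lie 1.6 kcal/mol from the one at ωB97M-V/def2-TZVP.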